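Think of a chemist handed a structure and a pencil. The forecaster had the drawn step to look at: `FC1(F)C[C:6]([C:10](=[O:7])[O-:4])([N+:5](=[O:3])[O-:9])C1>>[O:7]=[C:10]=[O:4].FC1(F)C[C:6](=[N+:5]([O-:3])[O-:9])C1`. It also had the bonds that change, the level and the medium, and it had no energy or length from the calculation to go on.

Start with the drawing. C6 is a carbon of a four-membered ring, and the ring carbon across from it bears two fluorines. C6 carries two groups: the nitro group, with N5 joined to O3 and O9, and the carboxylate, with C10 joined to O7 and O4. No hydrogen moves anywhere in the drawing. On the left, O4 and O9 each carry a negative charge and N5 a positive one. On the right, O3 and O9 each carry a negative charge and N5 keeps its positive one. C10-C6 breaks, and C10 leaves with both of its oxygens. O4-C10 rises to a double bond. C6-N5 rises to a double bond, and N5-O3 drops to a single bond.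

The step drawn here, read from left to right, is a loss of carbon dioxide from a nitroacetate anion.

From these structures the forecaster built its case. The forecaster reasoned that the electron pair left on C6 would flow into the nitro group as C10-C6 stretched. It reasoned that O3 and O9 would share that charge and that the polar medium should ease it further. The forecaster thought the ring would push the other way. C6 would have to flatten toward the double bond to N5, and that flattening should cost something in a ring of this size. The forecaster also judged that the carboxylate would sit uneasily beside the nitro group and the ring. That unease should help the bond to loosen. The forecaster concluded that these effects would settle on one figure for the barrier. The forecaster argued that the charge would have to pass mostly onto the nitro group before the carbon dioxide could leave. It expected a late transition state for that reason, with a figure for C10-C6 to go with it.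

Now to what the calculation gives. Unless something else is named, an energy here is a free energy (low modes after Grimme, 1 M) at ωB97M-V/def2-TZVP on geometries from B3LYP-D3(BJ)/ma-def2-SVP (with p functions on hydrogen) in a conductor-like polarizable continuum model of water and a barrier is counted from the minimum at the reactant end of the path; the geometries were optimised in that medium too. The shape of the path comes ahead of any height: the path runs in one stage.

How high is the climb from the reactant to the saddle point? On the geometries optimised at B3LYP-D3(BJ)/ma-def2-SVP (with p functions on hydrogen), the saddle point's and those of the minima on both sides, the barrier in free energy (low modes after Grimme, 1 M) above the minimum at the reactant end of the path in a conductor-like polarizable continuum model of water comes to 12.5 kcal/mol at B3LYP-D3(BJ)/ma-def2-SVP (with p functions on hydrogen), 10.4 kcal/mol at B3LYP-D3(BJ)/def2-TZVP, 14.8 kcal/mol at M06-2X/def2-TZVP, 13.7 kcal/mol at PBE0-D3(BJ)/def2-TZVP and 16.4 kcal/mol at ωB97M-V/def2-TZVP. The blind forecast of 22.0 kcal/mol for the barrier in free energy (low modes after Grimme, 1 M) above the minimum at the reactant end of the path at ωB97M-V/def2-TZVP//B3LYP-D3(BJ)/ma-def2-SVP (with p functions on hydrogen) in a conductor-like polarizable continuum model of water came out 5.6 kcal/mol too high.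

Set the products against the reactant, and the step carries a 9.7 kcal/mol reaction energy at ωB97M-V/def2-TZVP//B3LYP-D3(BJ)/ma-def2-SVP (with p functions on hydrogen) in a conductor-like polarizable continuum model of water, in free energy (low modes after Grimme, 1 M), between the minima at the two ends of the path.

The stretch of the breaking bond is what a synthetic chemist looks at next. The starting carboxylate has C10-C6 at 1.58 Å at the reactant end of the path, and the optimised saddle point has C10-C6 at 2.31 Å at the transition state. The forecast of 2.20 Å for C10-C6 came out 0.11 Å too short, which counts as a hit.

That leaves the question of what the saddle point looks like, atom by atom. Charges are IAO charges and bond orders are Wiberg bond orders in the IAO basis, at B3LYP-D3(BJ)/ma-def2-SVP (with p functions on hydrogen). The departing carbon has 0.52 e on C10 at the reactant end of the path and 0.64 e on C10 at the transition state. The ring carbon has 0.01 e on C6 at the reactant end of the path and -0.08 e on C6 at the transition state.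

Inside the departing unit, the saddle point shows an O4-C10 bond order of 1.81 and an O7-C10 bond order of 1.81. Around the nitrogen it shows a C6-N5 bond order of 1.26, an N5-O3 bond order of 1.27 and an N5-O9 bond order of 1.27. The breaking bond itself shows a C10-C6 bond order of 0.20, and C10-C6 has covered 77% of the way to its product bond order. The blind forecast that the transition state would be late holds: the saddle point is late.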